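How far along its path does the saddle point of this step lie, and does that go with the other steps of its class?

Good place to begin: take the drawing and read what stands at the reacting atoms, `Fc1ccc([C:8]2=[CH:4][C@H:3]3O[C@@H:9]2[CH:5]=[CH:7]3)cc1>>Fc1ccc(-[c:8]2[cH:4][cH:3]o[cH:9]2)cc1.[CH:7]#[CH:5]`. The one substituent is the para-fluorophenyl group, and it stands on C8. The fluorine lies on the benzene ring, para to the bond that joins that ring to C8. C8 carries no hydrogen; it is joined by a double bond to C4 and by a single bond to C9. C4 carries one hydrogen and nothing else. C3 and C9 are the two bridgehead carbons, and each bears one hydrogen and the bridging oxygen. C5 and C7 carry one hydrogen each and are joined to each other by the other double bond of the reactant. The aryl group therefore stands directly next to C9, while C3 lies two bonds from C8, through C4. The reactant is a six-membered carbon ring with an oxygen bridge across it.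

The step drawn here, read from left to right, is a retro-Diels-Alder loss of an alkyne from a 7-oxanorbornadiene to a furan.

Now let us walk through the change, atom by atom. Two bonds break: C3-C7 and C9-C5. No new bond forms between separate atoms. The pair C5 and C7 leaves as ethyne, each carbon still holding its hydrogen, and C5-C7 rises to a triple bond. In the remaining ring, C3-C4 rises to a double bond and C8-C9 rises to a double bond, while C4-C8 drops to a single bond. The oxygen stays bonded to C3 and to C9. The product is a furan, a five-membered ring of one oxygen and four carbons. C8 keeps the para-fluorophenyl group, and in the furan it is bonded to C4 and C9 and has no direct bond to the oxygen. Read from left to right, one molecule becomes two: the aryl furan and ethyne.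

Counted from the minimum at the reactant end of the path, the energies are electronic, at B3LYP-D3(BJ)/def2-SVP in the gas phase; how far a bond has come is measured by the share made of its change in Wiberg bond order from end to end of the path. The barrier comes to 37.1 kcal/mol, the reaction energy to +11.8 kcal/mol. The saddle point in numbers: C3-C7 2.23 Å (bond order 0.36) and C9-C5 2.10 Å (bond order 0.42). 60%: so far, on the mean, the two breaking bonds have come at the saddle point; over 90 steps of the class, computed alike, the median is 60%, and the middle eight tenths run from 59% to 62%: this step lies at that median. Cut in two at their median reaction energy, +11.2 kcal/mol, these steps stand so: the less uphill half has its saddle points at a median of 60%, the other half at 61%: within a point of each other: in this class the two halves do not part; this step is of the more uphill half. Over 87 classes computed alike the classes' saddle points lie at a median of 27% in the most downhill third of the classes, by their median reaction energies (-107.9 kcal/mol to -31.5 kcal/mol), of 39% in the middle third and of 51% in the third at the uphill end (-9.5 kcal/mol to +39.7 kcal/mol); this step's class, at +11.2 kcal/mol, stands in the last third; for related steps textbooks know this direction, the more downhill the earlier the saddle point, as the Hammond postulate. Eight of ten or more of the steps of this step's class keep within 2 points of its median; allow for as much on a next step of the class.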